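Given `COC(=O)c1ccc([S@@:5](=O)[O:6][CH2:1][CH:2]=[CH2:4])cc1>>COC(=O)c1ccc([S@:5](=O)([CH2:4][CH:2]=[CH2:1])=[O:6])cc1`, what happens in this step, and how high is its barrier?

The bond C4-S5 has to be made and the bond C1-O6 has to be broken. The step drawn here, read from left to right, is a [2,3] rearrangement of an allyl sulfinate to an allyl sulfone. Start with the reactant and read outward from sulfur. As drawn, S5 carries three groups: a doubly bonded oxygen that has no label, the singly bonded O6, and a benzene ring. That six-membered carbon ring has S5 on one carbon and a methyl ester group on the para carbon. S5 is drawn with a defined configuration. O6 links S5 to the allyl chain. In that chain, C1 is a methylene carbon bonded to O6, C2 is a carbon with one hydrogen, and C4 is the terminal methylene carbon, joined to C2 by the double bond. At the saddle point the reacting atoms form a ring of five atoms. In the product, the new bond C4-S5 ties the chain to sulfur through C4. O6-S5 rises to a double bond, so S5 now bears two doubly bonded oxygens, the benzene ring and C4. C4-C2 drops to a single bond and C2-C1 rises to a double bond, which leaves C1 as the new terminal methylene carbon.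

Geometries from B3LYP-D3(BJ)/def2-SVP; on them electronic energies in the gas phase, barriers from the reactant at its lowest located minimum. 35.0 kcal/mol at B3LYP-D3(BJ)/def2-SVP, 28.8 kcal/mol at B3LYP-D3(BJ)/def2-TZVP: this step's barrier moves by -6.2 kcal/mol between the two. For that change the class's median is -7.2 kcal/mol over 38 steps computed alike; eight of ten lie between -7.8 kcal/mol and -6.3 kcal/mol; this step lies over the upper end of that span. What carries over to a next step computed alike is the barrier at B3LYP-D3(BJ)/def2-SVP plus the class's median, with an allowance of 0.9 kcal/mol, as an estimate of the barrier at B3LYP-D3(BJ)/def2-TZVP: eight of ten or more of the counted steps lay inside. Taken as it is, this step's barrier at B3LYP-D3(BJ)/def2-SVP misses the one at B3LYP-D3(BJ)/def2-TZVP by 6.2 kcal/mol; the sum with the median, 27.8 kcal/mol, is 1.0 kcal/mol off, outside the allowance. This step belongs to the 38 steps counted.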